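`C=[C:4]=[CH:8][C:2](N)(C(N)=O)[CH3:6]`

When a paper quotes a barrier for a step like this one, how far and which way does the correction run, and what margin do I keep for a further step?

Start with the ring of atoms in which the bonds change: at the saddle point C2, C8, C4 and C6 form a ring of four atoms, and the reaction as drawn is `C=[C:4]=[CH:8][C:2](N)(C(N)=O)[CH3:6]>>C=[C:4](/[CH:8]=[C:2](/N)C(N)=O)[CH3:6]`.

Sorted by what happens to the bonds, this step stands with steps that start from one molecule, from two public data sets, recomputed at one level, in which likewise a carbon-carbon bond forms, a carbon-carbon bond breaks, a carbon-carbon single bond becomes a double bond and a carbon-carbon double bond becomes a single bond.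

For the class it counts which bonds change and which of them share an atom, nothing else in the molecule; no member has more than 10 non-hydrogen atoms.

Take the reactant atom by atom. It is an allene: a methylene end is doubly bonded to C4, and C4 is doubly bonded to C8. C8 carries one hydrogen and a single bond to C2. C2 has four non-hydrogen neighbours: C8, the methyl carbon C6, an amino group and a primary amide group, bonded through its carbonyl carbon.

Now the changes. The methyl carbon C6 changes partner: C6-C2 breaks and C6-C4 forms. Along the chain, C2-C8 rises to a double bond and C4-C8 drops to a single bond.

The product is a diene. C4 now bears C6 as a methyl group, along with its methylene end and C8, and C2, with its amino and amide groups, is now an alkene carbon.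

In this class one molecule passes through the saddle point; level, geometries and harmonic frequencies: B3LYP-D3(BJ)/def2-SVP, gas phase; both barriers count from the minimum at the reactant end of the path.

At absolute zero the vibrations still hold energy, the zero-point energy; its change up to the saddle point corrects the electronic barrier.

This step's barrier: 67.2 kcal/mol in electronic energy, 64.6 kcal/mol with zero-point energy; the correction is -2.6 kcal/mol.

-2.6 kcal/mol is the median correction over 812 of the class's steps, and -3.5 kcal/mol to -1.4 kcal/mol holds four in five of them; the step told here lies inside that range.

A margin of 1.2 kcal/mol around the electronic barrier less 2.6 kcal/mol took in at least four in five of these steps: keep it for a further step.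

Applied here the rule yields 64.6 kcal/mol, the calculation 64.6 kcal/mol; that leaves 0.0 kcal/mol, which is inside the margin. This step's electronic barrier is better taken from ωB97M-V/def2-TZVP, which on the same geometries gives 75.8 kcal/mol.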